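`[CuH:3]<-1(<-[P:2](C)(C)C)(<-[P](C)(C)C)<-[CH2:1]=[CH:4]1Cn1c(=O)n(nn1)-c1c(cccc1)Cl`

P2 and its phosphorus partner stay on Cu3 on both sides of the step, and the tetrazolone ring, the ortho-chlorophenyl group on its nitrogen and the methylene linking that ring to C4 all keep their bonds. The whole step runs as follows: `[CuH:3]<-1(<-[P:2](C)(C)C)(<-[P](C)(C)C)<-[CH2:1]=[CH:4]1Cn1c(=O)n(nn1)-c1c(cccc1)Cl>>[Cu:3](<-[P:2](C)(C)C)(<-[P](C)(C)C)[C@@H:4](Cn1c(n(-c2ccccc2Cl)nn1)=O)[CH3:1]`. The drawing shows an insertion of an alkene into a copper-hydrogen bond that leaves copper on the inner carbon. At the start, Cu3 carries the hydride H3 and holds the alkene C1-C4 side-on, with C1 as the terminal carbon and C4 as the carbon bearing the methylene. The ligands of Cu3 at the start include two trimethylphosphine ligands. As drawn, C1-H3 forms while Cu3-H3 and Cu3-C1 break. The drawn end has Cu3 on C4, now a stereocentre, and C1 has become a methyl group on that carbon. The direction of addition was set by the drawing and not found by the calculation, and the direction with Cu3 on C1 is not told here. No other reactive group of the molecule was tried. Geometries and energies are those of OrbMol v2 (a neural network potential); OrbMol v2 was fitted to ωB97M-V/def2-TZVPD; a small network taught at this level on similar steps corrected energies and geometries alike. All three points were computed with paired spins, as a singlet.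

The drawing leaves the timing open. Does the hydride stretch away from copper on the way to the transition state? How far has H3 still to travel to reach C1 at that point? Does C1 let go of Cu3 ahead of the transfer, or only after it? Cu3-H3 is 1.60 Å both in the first minimum and at the transition state. C1-H3 runs from 1.72 Å in the transition structure to 1.09 Å in the second minimum. Cu3-C1 passes from 2.12 Å in the first minimum to 2.08 Å at the transition state and to 2.98 Å in the second minimum. What happens to the alkene link and to the new metal-carbon bond? C4-C1 passes from 1.36 Å through 1.42 Å at the saddle to 1.53 Å. Cu3-C4 is 2.02 Å in the second minimum. Does the phosphine bond change along the way? At the transition state Cu3-P2 is 2.24 Å, in the second minimum 2.26 Å.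

How tall is the barrier, and where does the end lie against the start? Counting starts at the starting minimum, with gas-phase electronic energy. The hydride transfer crosses an 8.3 kcal/mol barrier. A single starting conformer stands behind the barrier. The end lies 23.7 kcal/mol below the start. Zero-point energy is left out of the electronic energies, while a hydrogen moves in this step.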